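`C[Si](C)(C)Oc1cccc[c:6]1-[c:4]1[n:2][o:9][c:3](=O)[o:1]1`

A: On C4 sits an aryl ring, joined through C6, and the ring carbon next to C6 carries a trimethylsilyloxy group. C4 is also bonded to N2 and O1. N2 is bonded to O9, O9 to C3, and C3 to O1, and C3 bears a carbonyl oxygen.

B: How big is that heterocycle?

A: It is a five-membered ring. The reaction as drawn is `C[Si](C)(C)Oc1cccc[c:6]1-[c:4]1[n:2][o:9][c:3](=O)[o:1]1>>C[Si](C)(C)Oc1cccc[c:6]1[N:2]=[C:4]=[O:1].O=[C:3]=[O:9]`.

B: What class of step is that?

A: As drawn, from left to right, this step is a loss of carbon dioxide from a dioxazolone to an isocyanate (the Lossen type).

B: Which bonds change?

A: C6-N2 forms; C6-C4, N2-O9 and C3-O1 break.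

B: What would one expect from those structures?

A: The forecaster reasoned that N2-O9 would be the weakest link and would break first. That should leave C3-O1 and C6-C4 largely intact at the saddle point, and the forecaster concluded that the transition state would be early. The forecaster pictured a bridging geometry in which C6-N2 would change before C6-C4. It thought the other cleavages and the loss of carbon dioxide would come in a later, distinct phase of the descent, so the path would run in two stages. It reasoned that the aryl ring would have to bridge C4 and N2 as the heterocycle opened, and it concluded that this would set the height of the barrier.

B: How are energies and bonds counted here?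

A: Barriers are counted from the minimum at the reactant end of the path; unless something else is named they are given in electronic energy, in the gas phase, at B3LYP-D3(BJ)/def2-SVP. By bond order is meant the Wiberg bond order in the IAO basis, by charge the IAO charge.

B: Where does the transition state lie?

A: The transition state lies at 31% of the stretch of the path in which the bonds change. At that saddle point N2-O9 and C3-O1 are the bonds to watch, and 31% into the stretch of the path in which the bonds change, the electronic energy at B3LYP-D3(BJ)/def2-SVP in the gas phase stands at 38.1 kcal/mol above the minimum at the reactant end of the path; C6-N2 is 2.10 Å long (bond order 0.22), C6-C4 is 1.52 Å long (0.85), N2-O9 is 1.97 Å long (0.33), C3-O1 is 1.96 Å long (0.30). The forecast that C3-O1 would be largely intact at the saddle point does not hold: that bond is about as far broken as N2-O9.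

B: How high is the climb?

A: The calculation finds a barrier of 38.1 kcal/mol in electronic energy above the minimum at the reactant end of the path at B3LYP-D3(BJ)/def2-SVP in the gas phase. Beside it stands a barrier of 42.4 kcal/mol in electronic energy above the minimum at the reactant end of the path at ωB97M-V/def2-TZVP//B3LYP-D3(BJ)/def2-SVP in the gas phase. The blind forecast of 32.0 kcal/mol for the barrier in electronic energy above the minimum at the reactant end of the path at B3LYP-D3(BJ)/def2-SVP in the gas phase was 6.1 kcal/mol too low.

B: And the place of the saddle point on the path?

A: The blind forecast that the transition state would be early does not hold: judged by how far the bond changes have come, the transition state is central.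

B: Do the bonds change together or one after the other?

A: Along the path C3-O1 and N2-O9 change together, and along the path C6-N2 lags behind N2-O9. For the pair at C6, the blind forecast that C6-N2 would change before C6-C4 along the path has the numbers leaning its way: at the saddle point they put C6-N2 slightly ahead, though not by enough on every measure for a firm call. The forecast that the path would run in two stages does not hold: along the path the bonds change in one stage.

B: What do C6-N2 and C6-C4 look like on the way down?

A: 99% into the stretch of the path in which the bonds change, the electronic energy at B3LYP-D3(BJ)/def2-SVP in the gas phase stands at 21.2 kcal/mol below the minimum at the reactant end of the path; C6-N2 is 1.45 Å long (bond order 0.93), C6-C4 is 2.07 Å long (0.08), N2-O9 is 2.78 Å long (0.00), C3-O1 is 2.55 Å long (0.01). The point at 99% of that stretch is not the path's end: its energy stands 27.3 kcal/mol above the minimum at the product end of the path. The step comes with a reaction energy in electronic energy between the minima at the two ends of the path at B3LYP-D3(BJ)/def2-SVP in the gas phase that comes to -48.5 kcal/mol.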